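`[CH2:7]=[O+:2][O-:1].Fc1ccccc1[CH:5]=[CH2:9]>>Fc1ccccc1[CH:5]1[CH2:7][O:2][O:1][CH2:9]1`

`[CH2:7]=[O+:2][O-:1].CC(C)(C)[CH:5]=[CH2:9]>>CC(C)(C)[CH:5]1[CH2:7][O:2][O:1][CH2:9]1`

The pair shown is made of two reactions of a single class: from left to right as drawn, a 1,3-dipolar cycloaddition of a carbonyl oxide to an alkene each time.

The single change between the two structures is the group on C5: a 2-fluorophenyl group in the 2-fluorophenyl member, a tert-butyl group in the tert-butyl member. Left-hand side of each member: two separate molecules. One is the carbonyl oxide, identical in both members, with a C7-O2 double bond, a formal positive charge on O2 and a formal negative charge on O1. The other is the alkene, with C5 double-bonded to the methylene end C9. Right-hand side of each member: one neutral molecule holding a saturated ring of five atoms, three carbons and two oxygens.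

Now the bookkeeping, valid for both members. Two bonds form, C7-C5 and O1-C9. C7-O2 drops to a single bond, C5-C9 drops to a single bond, and the formal charges on O1 and O2 are gone.

Position of the changed group: directly on C5, an atom whose bonds change. On the left C5 is an alkene carbon; on the right it is the ring carbon bonded to C7 and C9. In the 2-fluorophenyl member, the fluorine stands on the phenyl ring carbon next to the one bonded to C5.

The structures of reactants and products were optimised once, at B3LYP-D3(BJ)/def2-SVP, and both levels use them; a reaction energy is, for both members, the difference between the separate, relaxed molecules of the two sides, left-hand side subtracted from right-hand side; reaction energies are ranked with their signs, the more negative being the lower, and not ranked at 1.0 kcal/mol or less apart; only the level changes; the reaction energies stay electronic and in the gas phase.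

At M06-2X/def2-TZVP the reaction energy of the 2-fluorophenyl member is -69.1 kcal/mol and that of the tert-butyl member -70.3 kcal/mol, so that the tert-butyl member lies 1.2 kcal/mol lower.

The reaction energies at ωB97M-V/def2-TZVP are -69.3 kcal/mol (the 2-fluorophenyl member) and -70.0 kcal/mol (the tert-butyl member); with a difference of 0.7 kcal/mol no lower member is named.

On paper, the tert-butyl member's reaction forwards and the 2-fluorophenyl member's backwards add up to an exchange, whose energy is the tert-butyl member's reaction energy less the 2-fluorophenyl member's.

On going from M06-2X/def2-TZVP to ωB97M-V/def2-TZVP the reaction energy of the 2-fluorophenyl member shifts by -0.2 kcal/mol, the one of the tert-butyl member by +0.3 kcal/mol; the difference between the two changes by 0.5 kcal/mol, from -1.2 kcal/mol to -0.7 kcal/mol.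

Within the class (196 counted pairs from 175 reactions), this change of level shifts a reaction energy by 0.3 kcal/mol and the difference within a pair by 0.3 kcal/mol, median sizes; in eight pairs out of ten the difference changes by at most 0.5 kcal/mol; a lower member can be named at M06-2X/def2-TZVP in 128 pairs: at ωB97M-V/def2-TZVP the same member is lower in 121, the other in none, and the call is too close in 7; this pair is part of that count.

Given a further pair from this class, take the difference as it stands at M06-2X/def2-TZVP and use that value at ωB97M-V/def2-TZVP: eight pairs out of ten stay within 0.5 kcal/mol; the lower member stays the lower in 121 of 128 pairs that can be ranked; in this class one reaction energy alone shifts no more than a difference changes: 0.3 kcal/mol against 0.3 kcal/mol in the median; what is measured is the change of level, not the error of either level.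

Held against that rule, this pair's difference changes by 0.5 kcal/mol, within the rule's 0.5 kcal/mol; the tert-butyl member lies lower at M06-2X/def2-TZVP, while at ωB97M-V/def2-TZVP no lower member can be named.

How often such an estimate holds was counted on some computed cases of the class; for further cases it may hold less often.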